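I have one drawing to work from: `COc1ccc([C:4]2=[CH:1][C@H:5](C)[S:8](=O)(=O)[CH2:2]2)cc1>>COc1ccc([C:4](/[CH:1]=[CH:5]/C)=[CH2:2])cc1.O=[S:8]=O`.

The forecaster thought of a single motion in which the sulfur would leave with its two oxygens. I pause there and read the drawing myself. The ring has five atoms: C4, C1, C5, S8 and C2. C4 carries the para-methoxyphenyl group. C5 carries a methyl group. C2 is a methylene. S8 holds two oxygens. That is the left side, and I am sure of it.

Now the right side. There is an open chain of four carbons, and beside it stands sulfur dioxide. The aryl group stays on C4. The methyl group stays on C5. So I can write down the changes. C5-S8 breaks. C2-S8 breaks. C5-C1 rises to a double bond. C4-C2 rises to a double bond. C1-C4 drops to a single bond.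

As drawn, from left to right, this step is a cheletropic loss of sulfur dioxide from a 3-sulfolene to a diene.

With the changes fixed, I go back to the forecaster and follow its argument one step at a time. The forecaster reasoned that both bonds to sulfur would stretch by unequal amounts. It argued that C5-S8 should be the weaker bond because C5 would count as a secondary carbon. The forecaster reasoned that the aryl group would act at C4 and would do little for C2 itself. It expected C5-S8 to be the longer of the two at the transition state. That gave it one length for each bond.

Next came the energy. The forecaster judged that the gain would be only a conjugated diene and a small stable molecule. It expected the methyl group and the aryl group to trim the barrier somewhat. From this the forecaster inferred one figure for the barrier. The forecaster concluded that the transition state would be central, with both bonds stretched and the diene partly formed.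

That is four items to check. I turn to the calculation and start with geometry.

I begin with the bond at the methyl-bearing carbon. The computed reactant has a C5-S8 distance of 1.85 Å at the reactant end of the path. The saddle point has a C5-S8 distance of 2.48 Å at the transition state. The forecast of 2.48 Å for C5-S8 was exactly right, which counts as a hit.

Now the bond to the methylene end. Here the path opens with a C2-S8 distance of 1.83 Å at the reactant end of the path. The saddle point brings a C2-S8 distance of 2.07 Å at the transition state. The forecast of 2.30 Å for C2-S8 was 0.23 Å too long.

I set the two distances side by side. C2-S8 at the transition state, 2.07 Å, is shorter than C5-S8, 2.48 Å.

Distances are settled. My next question is how far each bond has come. The bond orders are of Wiberg's kind, in the IAO basis and the charges are IAO charges, at B3LYP-D3(BJ)/def2-SVP. For the two bonds to sulfur, the saddle point shows a bond order of 0.27 for C5-S8 at the transition state and a bond order of 0.51 for C2-S8. C5-S8 has covered 64% of the way to its product bond order. C2-S8 has covered 35% of the way to its product bond order. The two breaking bonds have made 50% of their change in bond order on average. The blind forecast that the transition state would be central holds: the transition state is central.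

I move on to the carbon frame. Its three changing bonds stand at a bond order of 1.41 for C5-C1 at the transition state, a bond order of 1.23 for C4-C2 and a bond order of 1.45 for C1-C4. The saddle point has a synchronicity of 0.71 at the transition state. The path runs in two stages through a single transition state, with no minimum between them.

What happens on the sulfur? It goes from a charge of 1.90 e on S8 at the reactant end of the path to a charge of 1.52 e on S8 at the transition state.

Only the energy remains. What follows is electronic energy at ωB97M-V/def2-TZVP on geometries from B3LYP-D3(BJ)/def2-SVP in the gas phase wherever nothing else is named, with each barrier counted from the reactant at its lowest located minimum. For the whole step, the calculation gives a reaction energy of 18.9 kcal/mol in electronic energy between the separate, relaxed molecules of the two sides at ωB97M-V/def2-TZVP//B3LYP-D3(BJ)/def2-SVP in the gas phase.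

Now the climb itself. Keeping the structures of the saddle point and of the minima on both sides as B3LYP-D3(BJ)/def2-SVP gave them, the barrier in electronic energy above the reactant at its lowest located minimum in the gas phase is 19.6 kcal/mol at B3LYP-D3(BJ)/def2-SVP, 29.6 kcal/mol at M06-2X/6-31G(d), 30.1 kcal/mol at PBE0-D3(BJ)/def2-TZVP, 31.8 kcal/mol at ωB97X-D/def2-TZVP and 32.5 kcal/mol at ωB97M-V/def2-TZVP. The blind forecast of 31.0 kcal/mol for the barrier in electronic energy above the reactant at its lowest located minimum at ωB97M-V/def2-TZVP//B3LYP-D3(BJ)/def2-SVP in the gas phase was 1.5 kcal/mol too low, which counts as a hit.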